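The 4-bromophenyl member: `[Cl:4][C:6][Cl:5].CC(C)(c1ccc(Br)cc1)[C:2]#[CH:1]>>CC(C)(c1ccc(Br)cc1)[C:2]1=[CH:1][C:6]1([Cl:4])[Cl:5]`

The cyclobutyl member: `[Cl:4][C:6][Cl:5].CC(C)(C1CCC1)[C:2]#[CH:1]>>CC(C)(C1CCC1)[C:2]1=[CH:1][C:6]1([Cl:4])[Cl:5]`

The two reactions shown share their class: either one, taken from left to right as drawn, is an addition of a singlet carbene to an alkyne (a cyclopropene forms).

Same in the 4-bromophenyl member and the cyclobutyl member: the left-hand side holds two molecules. One is the carbene, with C6 carrying Cl4 and Cl5. The other is a terminal alkyne, with C1 as the end carbon bearing hydrogen and C2 as the inner carbon. C2 is bonded to an unlabelled carbon that carries two methyl groups. The right-hand side of each reaction is a single molecule, a cyclopropene, so each product holds a three-membered ring. Its ring atoms are C1, C2 and C6, and C6 carries Cl4 and Cl5. The right-hand side has two bonds that the left-hand side lacks: C6-C1 and C6-C2. C1-C2 is drawn triple on the left-hand side and double on the right-hand side. As drawn, no bond between labelled atoms is gone.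

Now the changed group, which is the fourth substituent on the dimethyl carbon. The 4-bromophenyl member has a benzene ring there, with bromine opposite the point of attachment. The cyclobutyl member has a four-membered carbon ring there, attached through one of its carbons. On the left-hand side the dimethyl carbon is bonded to alkyne carbon C2, and on the right-hand side to ring carbon C2. So on both sides the group stands two bonds from C2, on no atom whose bonds change.

Two reaction energies within 1.0 kcal/mol of each other are too close to call; otherwise the more negative one is named as the lower; one definition serves both members: right-hand side less left-hand side, taken between the separate, relaxed molecules of the two sides; neither the kind of energy nor the medium changes: each number is an electronic reaction energy in the gas phase; at neither level is a structure relaxed again: reactants and products stand as optimised at B3LYP-D3(BJ)/def2-SVP.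

At B3LYP/def2-SVP, -66.6 kcal/mol is computed as the reaction energy of the 4-bromophenyl member, -67.5 kcal/mol as that of the cyclobutyl member: too close to call, the difference being 0.9 kcal/mol.

At B3LYP-D3(BJ)/def2-SVP the reaction energy of the 4-bromophenyl member is -74.1 kcal/mol and that of the cyclobutyl member -75.7 kcal/mol; the cyclobutyl member's reaction energy is the lower of the two, by 1.6 kcal/mol.

Subtracting the 4-bromophenyl member's reaction energy from the cyclobutyl member's gives the energy of a formal exchange: the cyclobutyl member's reaction forwards, the 4-bromophenyl member's backwards.

As the level changes, the 4-bromophenyl member's reaction energy shifts by -7.5 kcal/mol, the cyclobutyl member's by -8.2 kcal/mol: the difference goes from -0.9 kcal/mol to -1.6 kcal/mol, a change of 0.7 kcal/mol.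

The count for this class covers 249 pairs built from 147 reactions: the median shift of a reaction energy is 4.6 kcal/mol in size, the median change of a difference 0.3 kcal/mol; eight in ten differences change by 0.8 kcal/mol or less; of 67 pairs with a lower member at B3LYP/def2-SVP, that member is still the lower at B3LYP-D3(BJ)/def2-SVP in 54, the other one in 1, and the call is too close in 12; this pair was itself counted for the class.

On a further pair from this class, the difference at B3LYP/def2-SVP is kept as the estimate at B3LYP-D3(BJ)/def2-SVP, with 0.8 kcal/mol either way covering eight cases out of ten; the ranking is kept in 54 of 67 ranked pairs; one reaction energy alone shifts by 4.6 kcal/mol in the median, at least double the 0.3 kcal/mol of a difference; what is measured is the change of level, not the error of either level.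

In this pair the difference changes by 0.7 kcal/mol, within the rule's 0.8 kcal/mol; the call is too close at B3LYP/def2-SVP; at B3LYP-D3(BJ)/def2-SVP the lower reaction energy belongs to the cyclobutyl member.

How often such an estimate holds was counted on some computed cases of the class; for further cases it may hold less often.

With the geometries unchanged, a better level, ωB97M-V/def2-TZVP, gives reaction energies of -67.9 kcal/mol for the 4-bromophenyl member and -68.6 kcal/mol for the cyclobutyl member.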